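Note to self on the ester shift pair, structures on the table. In `CCOC(=O)[C:5]1=[CH:2][CH:6]=[CH:8][C@@:7]1(C)[C:4](=O)OC` the ring carbon C7 carries a methyl group and a methyl ester, whose carbonyl carbon is C4. One ring neighbour of C7 is C8, with one hydrogen on it. The other ring neighbour is C5, and it carries the ethoxycarbonyl group. C2 and C6 complete the ring between C5 and C8, with double bonds drawn between C5 and C2 and between C6 and C8.

The whole step as drawn is `CCOC(=O)[C:5]1=[CH:2][CH:6]=[CH:8][C@@:7]1(C)[C:4](=O)OC>>CCOC(=O)[C:5]1=[C:7](C)[C@H:8]([C:4](=O)OC)[CH:6]=[CH:2]1`. C4-C8 forms and C4-C7 breaks: the ester carbon moves from C7 to its ring neighbour C8. C7-C5 rises to a double bond, as does C6-C2. C8-C6 drops to a single bond, as does C2-C5. In the product C7 keeps its methyl group and C8 holds the methyl ester and one hydrogen.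

The partner member is `CO[C:4](=O)[C@@:7]1(C)[CH:8]=[CH:6][CH:2]=[C:5]1OC(C)C`. Its one change is an isopropoxy group on C5 in place of the ethoxycarbonyl group. The methyl group and methyl ester on C7 stay as they were. The varied group therefore stands next to C7, the atom that gives up the ester.

The forecaster pictured the ring as the electron donor and the migrating ester as the acceptor. It reasoned that anything raising the electron richness of the ring would ease the shift. The isopropoxy oxygen should feed density into the diene through its lone pair and strengthen the bridging interaction with C4. The ethoxycarbonyl group should compete with the migrating ester for the ring electrons. The forecaster concluded that the isopropoxy member would have the lower barrier, and that the gap would be clear.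

What follows is electronic energy at ωB97M-V/def2-TZVP on geometries from B3LYP-D3(BJ)/def2-SVP in the gas phase wherever nothing else is named, with each barrier counted from the reactant at its lowest located minimum. The blind forecast that the isopropoxy member would have the lower barrier does not hold: the barrier in electronic energy above the reactant at its lowest located minimum at ωB97M-V/def2-TZVP//B3LYP-D3(BJ)/def2-SVP in the gas phase for the ethoxycarbonyl member, 31.2 kcal/mol, is lower than that for the isopropoxy member, 32.4 kcal/mol. On the size of the gap, the blind forecast of 2.0 kcal/mol for the gap by which the isopropoxy member would lie below the other, both barriers taken in electronic energy above the reactant at its lowest located minimum at ωB97M-V/def2-TZVP//B3LYP-D3(BJ)/def2-SVP in the gas phase, came out 3.2 kcal/mol too large. Across the swap on C5, the barrier in electronic energy above the reactant at its lowest located minimum at ωB97M-V/def2-TZVP//B3LYP-D3(BJ)/def2-SVP in the gas phase of the ethoxycarbonyl member lies 1.2 kcal/mol below that of the isopropoxy member.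

Now each transition state, bond by bond. Charges are IAO charges and bond orders are Wiberg bond orders in the IAO basis, at B3LYP-D3(BJ)/def2-SVP. The varied group stands next to C7, and the bond at C7 is the one to ask about now. For C4-C7, the share of its change in bond order that C4-C7 has made at the transition state of the ethoxycarbonyl member, 56%, is larger than that at the transition state of the isopropoxy member, 48%. Then the bond on the C8 side: the share of its change in bond order that C4-C8 has made at the transition state of the ethoxycarbonyl member, 43%, is smaller than that at the transition state of the isopropoxy member, 52%. At the transition state of the isopropoxy member, C4-C8 and C4-C7 are about equally far along. As for the place of the saddle point on the path, the transition state is central in both members.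

Next, where the step ends: the reaction energy in electronic energy between the separate, relaxed molecules of the two sides at ωB97M-V/def2-TZVP//B3LYP-D3(BJ)/def2-SVP in the gas phase for the isopropoxy member, -0.2 kcal/mol, and that for the ethoxycarbonyl member, -0.2 kcal/mol, are about the same. The barriers can be read once more at the level of the geometries: the barrier in electronic energy above the reactant at its lowest located minimum at B3LYP-D3(BJ)/def2-SVP in the gas phase for the isopropoxy member, 29.6 kcal/mol, and that for the ethoxycarbonyl member, 29.5 kcal/mol, are about the same.

That leaves the three carbons around the moving group. At C4, the moving carbon itself, the charge on C4 at the transition state of the isopropoxy member, 0.51 e, and that at the transition state of the ethoxycarbonyl member, 0.51 e, are about the same. At C8, the atom receiving the ester, the charge on C8 at the transition state of the ethoxycarbonyl member, -0.13 e, is more positive than that at the transition state of the isopropoxy member, -0.17 e. At C7, the neighbour of the varied group, the charge on C7 at the transition state of the isopropoxy member, -0.02 e, is more negative than that at the transition state of the ethoxycarbonyl member, 0.04 e.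

Does the charge on C7 at the transition state go along with the barrier in this pair?

In this pair the lower barrier in electronic energy above the reactant at its lowest located minimum at ωB97M-V/def2-TZVP//B3LYP-D3(BJ)/def2-SVP in the gas phase goes with the more positive charge on C7 at the transition state.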